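`C[C:4](=O)[N:6](C)O[CH:2]=[O:3]`

The bonds change within a ring of four atoms at the saddle point: N6, C2, O3 and C4. In the reactant `C[C:4](=O)[N:6](C)O[CH:2]=[O:3]`, N6 carries the acetyl carbon C4 and, through an oxygen atom, the formyl carbon C2, which is doubly bonded to O3.

What has to happen on the way to `C[C:4](=O)[O:3][CH:2]1O[N:6]1C`? N6-C2 forms, and this closes a three-membered ring of C2, the bridging oxygen and N6. C4-O3 forms, N6-C4 breaks, and the acetyl group thereby passes from nitrogen to oxygen. C2-O3 drops to a single bond.

On what footing do the energies stand? For everything below, the level is B3LYP-D3(BJ)/def2-SVP in the gas phase and the energies are given in electronic energy, unless something else is named; a barrier is counted from the minimum at the reactant end of the path. The saddle point and the minima on both sides were optimised there, and each further level is a single point on those geometries.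

How high is the barrier at each of the levels? The calculation gives the answer for all three: on the geometries optimised at B3LYP-D3(BJ)/def2-SVP, the saddle point's and those of the minima on both sides, the barrier in electronic energy above the minimum at the reactant end of the path in the gas phase comes to 60.9 kcal/mol at B3LYP/def2-SVP, 58.6 kcal/mol at ωB97M-V/def2-TZVP and 60.7 kcal/mol at B3LYP-D3(BJ)/def2-SVP.

What does the step cost from end to end? At the geometry's own level the calculation gives a reaction energy of 30.4 kcal/mol in electronic energy between the minima at the two ends of the path at B3LYP-D3(BJ)/def2-SVP in the gas phase. With the same functional minus its dispersion term it gives a reaction energy of 28.4 kcal/mol in electronic energy between the minima at the two ends of the path at B3LYP/def2-SVP//B3LYP-D3(BJ)/def2-SVP in the gas phase. The other functional, with its own basis set, yields a reaction energy of 25.8 kcal/mol in electronic energy between the minima at the two ends of the path at ωB97M-V/def2-TZVP//B3LYP-D3(BJ)/def2-SVP in the gas phase.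

How much does the barrier move when the level is changed? Taking the same functional to begin with, going from B3LYP-D3(BJ)/def2-SVP to B3LYP/def2-SVP//B3LYP-D3(BJ)/def2-SVP, in electronic energy in the gas phase, moves the barrier, counted from the minimum at the reactant end of the path, by 0.1 kcal/mol, which counts as about the same. As for the other functional, going from B3LYP-D3(BJ)/def2-SVP to ωB97M-V/def2-TZVP//B3LYP-D3(BJ)/def2-SVP, in electronic energy in the gas phase, lowers the barrier, counted from the minimum at the reactant end of the path, by 2.1 kcal/mol.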